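Which bonds change in the step `C[C:3]#[N+:9][CH-:5]/[C:2](C)=[N:7]/c1ccccc1F>>C[c:3]1[n:9][cH:5][c:2](C)[n:7]1-c1ccccc1F`, and how high is its barrier? The step drawn here, read from left to right, is a ring closure of a C-imidoyl nitrile ylide to an imidazole. One bond has to be made, C3-N7, and no bond has to be broken; three further bonds change their order, C3-N9, C5-C2 and C2-N7. The reactant `C[C:3]#[N+:9][CH-:5]/[C:2](C)=[N:7]/c1ccccc1F` is an open chain of five heavy atoms, running C3, N9, C5, C2, N7. At one end stands C3, which bears a methyl group and is joined to N9 by a triple bond. N9 carries the formal positive charge and is bonded to C5. C5 carries the formal negative charge and bears one hydrogen. A single bond joins C5 to C2, which bears another methyl group and is joined to N7 by a double bond. N7, at the other end of the chain, bears a phenyl ring with a fluorine on its ortho carbon. As drawn, C3 has two neighbours in the reactant, the methyl carbon and N9, and N7 also has two, C2 and the aryl carbon. The two ends of the chain are C3 and N7, so the new bond C3-N7 closes a five-membered ring. In that ring, drawn with alternating bonds in the neutral product `C[c:3]1[n:9][cH:5][c:2](C)[n:7]1-c1ccccc1F`, C5-C2 rises to a double bond, C2-N7 drops to a single bond and C3-N9 is a double bond. N7 now bears C3, C2 and the aryl group, C3 keeps its methyl group, and N9 bears only its two ring neighbours. Gas phase, electronic energies, barriers from the reactant at its lowest located minimum; the geometries come from B3LYP-D3(BJ)/def2-SVP. This step's barrier reads 1.3 kcal/mol at B3LYP-D3(BJ)/def2-SVP and 0.9 kcal/mol at ωB97M-V/def2-TZVP, a move by -0.4 kcal/mol. In its class, 40 steps computed alike, the same change comes to -0.5 kcal/mol in the median and to between -0.9 kcal/mol and +1.0 kcal/mol in eight of ten: this step lies inside that span. Between B3LYP-D3(BJ)/def2-SVP and ωB97M-V/def2-TZVP the class's median move is small, -0.5 kcal/mol: on a next step of this class computed alike it is the allowance that counts: 1.5 kcal/mol around the barrier at B3LYP-D3(BJ)/def2-SVP with the median added, as in eight of ten or more of these steps. This step's own sum, 0.8 kcal/mol, misses its barrier at ωB97M-V/def2-TZVP by 0.1 kcal/mol: within the allowance; taken as it is, the barrier at B3LYP-D3(BJ)/def2-SVP misses that at ωB97M-V/def2-TZVP by 0.4 kcal/mol; this step is itself among the 40 steps counted.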